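On the alkyne `[CH:5]#[CH:8]`, C5 and C8 are joined by a triple bond and each carries one hydrogen; on the borane `c1cc(O[BH:3]Oc2ccoc2)co1`, B3 carries H3 and two oxygen atoms. Written out with its labels, the step is `[CH:5]#[CH:8].c1cc(O[BH:3]Oc2ccoc2)co1>>c1cc(O[B:3](Oc2ccoc2)[CH:5]=[CH2:8])co1`. The step drawn here, read from left to right, is a hydroboration of an alkyne by a free monomeric borane, boron and hydrogen adding to one side over four centres. The two oxygen substituents on B3 are the same group. Each oxygen leads on to a furan, a five-membered ring of four carbons and one oxygen, and is bonded to a ring carbon one position removed from the ring oxygen. In the borane, B3 is bonded to no carbon at all: each ring is held to it through an oxygen. B3 has three neighbours and bears no formal charge, and the alkyne bears no formal charge either. The alkyne is symmetric as drawn, so C5 and C8 differ by their labels alone, and the labels fix which carbon takes boron and which takes hydrogen. Two bonds form and one breaks. C5-B3 forms between boron and one alkyne carbon. C8-H3 forms between the other alkyne carbon and the hydrogen that boron carried. B3-H3 breaks. In the product `[CH2:8]=[CH:5][B:3](Oc1ccoc1)Oc1ccoc1`, C5-C8 stands as a double bond; C5 bears boron and its own hydrogen, C8 is a methylene end that bears the former H3 and its original hydrogen, and B3 bears C5 in the place of H3. One level throughout, B3LYP-D3(BJ)/def2-SVP, geometries and harmonic frequencies included; 298.15 K, ideal gases at 1 atm each; in this class two molecules meet at the saddle point; each barrier is taken from the separated molecules. A Gibbs free energy of activation adds to the electronic barrier the changes in zero-point energy, thermal enthalpy and, times minus the temperature, entropy. This step's barrier: 23.4 kcal/mol in electronic energy, 34.4 kcal/mol in free energy; the correction is +11.0 kcal/mol. The entropy term alone comes to +11.3 kcal/mol: at the saddle point two molecules move as one unit, and free motion has turned into vibration. In the 76 steps counted for this class the median correction is +13.5 kcal/mol, four in five from +10.9 kcal/mol to +14.5 kcal/mol; this step's correction lies inside that range. On a further step of the class add 13.5 kcal/mol to the electronic barrier and keep a margin of 2.6 kcal/mol: that held in at least four of five counted steps. For this step the sum is 36.9 kcal/mol, the computed barrier 34.4 kcal/mol: a gap of 2.5 kcal/mol, inside the margin.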